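`C=C/[CH:1]=[CH:3]\[CH:6]=[CH:7]/[CH2:5]c1ccc(F)cc1>>C=C[CH2:1]/[CH:3]=[CH:6]\[CH:7]=[CH:5]\c1ccc(F)cc1`

`C=C/[CH:1]=[CH:3]\[CH:6]=[CH:7]/[CH2:5]c1ccccc1Cl>>C=C[CH2:1]/[CH:3]=[CH:6]\[CH:7]=[CH:5]\c1ccccc1Cl`

One class holds both reactions shown: taken from left to right as drawn, either one is a [1,5]-sigmatropic hydrogen shift.

Same in both: an open chain of seven carbons with a halogen-bearing phenyl ring on its end carbon C5, and the same named atoms changing their bonds. Left-hand side, for the 4-fluorophenyl member and the 2-chlorophenyl member alike: a triene with a terminal vinyl group on C1, where C5 is a methylene carbon carrying H5 and the ring. Right-hand side: a triene again, but now C1 is the methylene carbon, carrying the former H5 and standing between the vinyl group and C3, while C5 is an alkene carbon carrying the ring and one hydrogen. Bond by bond, for both members: H5-C1 forms and H5-C5 breaks. C5-C7 rises to a double bond, and so does C6-C3. C7-C6 drops to a single bond, and so does C3-C1. The one changed group is the ring on C5. The 4-fluorophenyl member has fluorine on the ring carbon opposite the one bonded to C5; the 2-chlorophenyl member has chlorine on the ring carbon adjacent to it. On both sides of each reaction, the ring stands directly on C5, an atom whose bonds change, and the halogen is further off.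

The reaction energies compared are electronic ones, for the gas phase; the four numbers rest on the structures optimised at B3LYP-D3(BJ)/def2-SVP; two reaction energies within 1.0 kcal/mol of each other are too close to call; otherwise the more negative one is named as the lower; both reaction energies are defined alike: the difference between the reactant and the product, each at its lowest located minimum, with the left-hand side subtracted. For the reaction energy at M06-2X/def2-TZVP the calculation returns 0.5 kcal/mol for the 4-fluorophenyl member and 2.0 kcal/mol for the 2-chlorophenyl member, so that the 4-fluorophenyl member lies 1.5 kcal/mol lower. At ωB97M-V/def2-TZVP the reaction energy of the 4-fluorophenyl member is 0.5 kcal/mol and that of the 2-chlorophenyl member 1.9 kcal/mol: the 4-fluorophenyl member is lower in reaction energy by 1.4 kcal/mol. Subtracting the 4-fluorophenyl member's reaction energy from the 2-chlorophenyl member's gives the energy of a formal exchange: the 2-chlorophenyl member's reaction forwards, the 4-fluorophenyl member's backwards. The step from M06-2X/def2-TZVP to ωB97M-V/def2-TZVP changes the reaction energy of the 4-fluorophenyl member by 0.0 kcal/mol and that of the 2-chlorophenyl member by -0.1 kcal/mol; that takes the difference from +1.5 kcal/mol to +1.4 kcal/mol: a change of 0.1 kcal/mol. The count for this class covers 146 pairs built from 105 reactions: a reaction energy shifts by 0.6 kcal/mol in the median, a difference by 0.2 kcal/mol (sizes only); eight in ten differences change by 0.6 kcal/mol at most; for the 65 pairs that can be ranked at M06-2X/def2-TZVP, the ranking at ωB97M-V/def2-TZVP is the same in 63, reversed in none and too close to call in 2; this pair was itself counted. For a pair of the class that was not counted, carry the difference at M06-2X/def2-TZVP over unchanged; eight times out of ten the difference at ωB97M-V/def2-TZVP lies within 0.6 kcal/mol of that; the ranking is kept in 63 of 65 ranked pairs; the 0.2 kcal/mol of a difference compares with 0.6 kcal/mol for a reaction energy on its own: at least double; agreement between the two settings is counted; the accuracy of either level is a separate matter. This pair's own difference changes by 0.1 kcal/mol between the two settings, within the rule's 0.6 kcal/mol; and the 4-fluorophenyl member keeps the lower reaction energy from M06-2X/def2-TZVP to ωB97M-V/def2-TZVP.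

How often such an estimate holds was counted on some computed cases of the class; for further cases it may hold less often.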